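Both reactions share one partner, the nitrile `N#CC(F)(F)F`, and both close the same kind of ring. In each, an azide adds across the carbon-nitrogen triple bond of that nitrile, and the trifluoromethyl group stays on the nitrile carbon. The reaction of the 3-nitrophenyl member, with its reacting atoms labelled, is `O=[N+]([O-])c1cccc([N:7]=[N+:9]=[N-:6])c1.FC(F)(F)[C:8]#[N:5]>>O=[N+]([O-])c1cccc(-[n:7]2[n:9][n:6][n:5][c:8]2C(F)(F)F)c1`. The isopropyl member carries the same labels on the same atoms: `CC(C)[N:7]=[N+:9]=[N-:6].FC(F)(F)[C:8]#[N:5]>>CC(C)[n:7]1[n:9][n:6][n:5][c:8]1C(F)(F)F`. Two bonds form in each, N7-C8 and N6-N5. The new ring has five members, four nitrogens and one carbon.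

What differs is the group on N7. In `[N-:6]=[N+:9]=[N:7]c1cccc([N+](=O)[O-])c1`, N7 is bonded to a carbon of a benzene ring, and the nitro group stands meta to that carbon. In `CC(C)[N:7]=[N+:9]=[N-:6]`, N7 is bonded to a carbon that carries two methyl groups. The group takes part in neither new bond, yet it stands directly on an atom that gains one.

Three questions are open. How high is the barrier in each member? Does the change in the group show at N7-C8, the bond at the substituted nitrogen, or at N6-N5, at the other end of the azide? Where does each step end?

Energies come in here: what follows is electronic energy at ωB97M-V/def2-TZVP on geometries from B3LYP-D3(BJ)/def2-SVP in the gas phase wherever nothing else is named, with each barrier counted from the separated molecules. For the barrier, the calculation finds that from the isopropyl member to the 3-nitrophenyl member the barrier in electronic energy above the separated molecules at ωB97M-V/def2-TZVP//B3LYP-D3(BJ)/def2-SVP in the gas phase goes up by 4.5 kcal/mol, from 17.0 kcal/mol to 21.5 kcal/mol.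

Now the two transition states, one bond at a time. For these, by bond order is meant the Wiberg bond order in the IAO basis, by charge the IAO charge, at B3LYP-D3(BJ)/def2-SVP. The inspection begins at the changed nitrogen, with N7-C8 and the two atoms it joins. Here the calculation shows that the two members are about the same in the share of its change in bond order that N7-C8 has made, the charge on N7 and the charge on C8, all at the transition state.

The other new bond joins the terminal nitrogen of the azide, N6, to the nitrile nitrogen, N5. N6-N5 has made 22% of its change in bond order at the transition state of the isopropyl member, and N6-N5 has made 27% of its change in bond order at the transition state of the 3-nitrophenyl member. Then the charges on these two atoms. At the azide end, the charge on N6 at the transition state of the 3-nitrophenyl member, -0.03 e, is more positive than that at the transition state of the isopropyl member, -0.07 e. At the nitrile end, the charge on N5 at the transition state of the 3-nitrophenyl member, -0.22 e, is more positive than that at the transition state of the isopropyl member, -0.25 e.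

Where on the path do these saddle points stand? In the calculation, the transition state is early in both members.

The step ends in `O=[N+]([O-])c1cccc(-n2nnnc2C(F)(F)F)c1` and in `CC(C)n1nnnc1C(F)(F)F`. For these two endpoints, the reaction energy in electronic energy between the separate, relaxed molecules of the two sides at ωB97M-V/def2-TZVP//B3LYP-D3(BJ)/def2-SVP in the gas phase for the isopropyl member, -41.4 kcal/mol, is lower than that for the 3-nitrophenyl member, -33.4 kcal/mol.

For the two transition states as optimised, the barrier in electronic energy above the separated molecules at B3LYP-D3(BJ)/def2-SVP in the gas phase for the 3-nitrophenyl member, 16.4 kcal/mol, is higher than that for the isopropyl member, 11.3 kcal/mol.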